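How does the barrier of this step differ between two kinds of calculation, and what do I allow for on a next step of the same class?

Let us begin with the groups on and next to the reacting atoms, which the drawing gives: `CC(C)C[C:5]1=[CH:3][CH2:9][C:7](=O)[O:8][CH2:4]1>>CC(C)C[C:5]([CH:3]=[CH2:9])=[CH2:4].O=[C:7]=[O:8]`. The step drawn here, read from left to right, is a retro-hetero-Diels-Alder loss of carbon dioxide from a 3,6-dihydro-2-pyranone to a diene.

The reactant is a six-membered ring of five carbons and one oxygen. C5 carries an isobutyl group, joined through that group's methylene end, and holds a double bond to C3, which bears one hydrogen. C9 is a methylene group lying between C3 and the carbonyl carbon C7. C7 bears the carbonyl oxygen and is also bonded to the ring oxygen O8, and these atoms make up the ring ester group. O8 is bonded to C4, a second methylene group, and C4 is joined to C5.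

Two bonds break, C9-C7 and C4-O8, and the ring opens at both. C7 leaves with O8 and the carbonyl oxygen as carbon dioxide. In that product O8-C7 rises to a double bond, the carbonyl double bond stays as drawn, and C7 ends with two double bonds to oxygen.

What is new in the hydrocarbon product is its pair of double bonds: C9-C3 rises to a double bond, C5-C4 rises to a double bond, and C3-C5 drops to a single bond between them. C9 and C4 are now methylene ends, C3 still bears its one hydrogen, and C5 still bears the isobutyl group.

Gas phase, electronic energies, barriers from the reactant at its lowest located minimum; the geometries come from B3LYP-D3(BJ)/def2-SVP. This step's barrier reads 48.4 kcal/mol at M06-2X/def2-TZVP and 47.0 kcal/mol at ωB97M-V/def2-TZVP, a move by -1.4 kcal/mol. Its class, 476 steps computed alike, has a median of -1.4 kcal/mol for that change, with eight of ten from -1.8 kcal/mol to -0.9 kcal/mol: this step lies inside that span. The barrier at M06-2X/def2-TZVP with the class's median added came within 0.5 kcal/mol of the barrier at ωB97M-V/def2-TZVP in eight of ten or more of these steps: allow for as much on a next step of the class. For this step the sum is 47.0 kcal/mol and the barrier at ωB97M-V/def2-TZVP 47.0 kcal/mol: 0.0 kcal/mol apart, within the allowance.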